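Which bonds have to be made, and which broken, in `COc1ccc([C:3]#[N+:9][CH2-:1])cc1.CO[CH:2]=[CH2:7]>>COc1ccc([C:3]2=[N:9][CH2:1][CH2:7][C@@H:2]2OC)cc1`? The step drawn here, read from left to right, is a 1,3-dipolar cycloaddition of a nitrile ylide to an alkene. Two bonds have to be made: C3-C2 and C1-C7. None is broken outright: every pair of atoms bonded in the reactants is still bonded in the product. C2-C7 drops to a single bond.

What is the ylide, then? Read it as a chain of three atoms, C3, N9 and C1. C3 is one end of the chain. It carries a triple bond to N9 and one substituent, a benzene ring with a methoxy group in the para position. N9 stands in the middle, bears the formal positive charge and has no substituent of its own. C1 is the other end of the chain, a methylene end with two hydrogens and the formal negative charge.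

And the alkene? It has two carbons, joined by the double bond C2-C7. C2 bears one hydrogen and a methoxy group, attached through its oxygen. C7 is a methylene end with two hydrogens and no other substituent.

Which end of the ylide is joined to which carbon of the alkene? You can read that off the labels. C3, the carbon with the benzene ring, is bonded to C2, the carbon with the methoxy group. C1, the methylene end of the ylide, is bonded to C7, the methylene end of the alkene.

What is new in the product? You now have a five-membered ring of C3, N9, C1, C7 and C2, and the product carries no formal charges. In that ring C3 bears the benzene ring and a double bond to N9, and C1 and C7 are neighbouring methylene groups. C2 bears the methoxy group and one hydrogen, and it is drawn as a stereocentre with a defined configuration.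

In this class two molecules meet at the saddle point; level, geometries and harmonic frequencies: B3LYP-D3(BJ)/def2-SVP; ideal gases, 298.15 K, 1 atm each; barriers count from the separated molecules. A Gibbs free energy of activation adds to the electronic barrier the changes in zero-point energy, thermal enthalpy and, times minus the temperature, entropy. The barrier goes from 6.1 kcal/mol in electronic energy to 19.1 kcal/mol in free energy: by +13.0 kcal/mol. By itself the entropy term is +12.6 kcal/mol: two molecules that moved freely are one unit at the saddle point, and that motion is now vibration. 104 reactions counted for the class: a median correction of +13.2 kcal/mol, four in five between +12.6 kcal/mol and +13.8 kcal/mol; here it lies inside that range. What to try on a further reaction of the class: add 13.2 kcal/mol, allow a margin of 0.6 kcal/mol; at least four cases in five stayed inside that. Here: 6.1 kcal/mol plus 13.2 kcal/mol makes 19.3 kcal/mol, against 19.1 kcal/mol computed: 0.2 kcal/mol apart, inside the margin.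

How often such an estimate holds was counted on some computed cases of the class; for further cases it may hold less often.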